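`CC(=O)c1ccc(/[C:4](=[CH:5]/[CH:7]=[CH2:6])[CH:3]=[CH2:9])cc1>>CC(=O)c1ccc([C:4]2=[CH:3][CH2:9][CH2:6][CH:7]=[CH:5]2)cc1`

`c1ccc(O/[C:4](=[CH:5]/[CH:7]=[CH2:6])[CH:3]=[CH2:9])cc1>>c1ccc(O[C:4]2=[CH:3][CH2:9][CH2:6][CH:7]=[CH:5]2)cc1`

Taken from left to right as drawn, each of the two reactions is a 6 pi electrocyclic ring closure.

The single change between the two reactions is the group on C4: a 4-acetylphenyl group in the 4-acetylphenyl member, a phenoxy group in the phenoxy member. The left-hand side of each reaction is an open chain of six carbon atoms with three double bonds in the chain. The right-hand side of each reaction is a ring of six carbon atoms with two double bonds in the ring. The chain runs C9, C3, C4, C5, C7, C6, with a methylene group at each end. In both reactions the right-hand side has a new bond, C6-C9, which joins these two ends and closes the ring. C3-C9 drops to a single bond, C5-C4 drops to a single bond and C6-C7 drops to a single bond; C4-C3 rises to a double bond and C7-C5 rises to a double bond. On both sides the changed group sits directly on C4, an atom whose bonds change. In the 4-acetylphenyl member a carbon atom of a benzene ring is bonded to C4, and the acetyl group stands further off, para to that bond. In the phenoxy member an oxygen atom is bonded to C4, and the unsubstituted phenyl ring on that oxygen stands further off.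

A reaction energy is, for both members, the difference between the reactant and the product, each at its lowest located minimum, left-hand side subtracted from right-hand side; lower means more negative or less positive, and a lower member is named only where the two differ by more than 1.0 kcal/mol; the reaction energies compared are electronic ones, from the single level B3LYP-D3(BJ)/def2-SVP; structures are not part of the comparison: reactants and products are the gas-phase ones in both media.

The 4-acetylphenyl member's reaction energy in the gas phase amounts to -18.8 kcal/mol, the phenoxy member's to -17.0 kcal/mol: a difference of 1.8 kcal/mol, and the 4-acetylphenyl member lies lower.

The 4-acetylphenyl member has a reaction energy of -18.4 kcal/mol in a conductor-like polarizable continuum model of acetonitrile, the phenoxy member one of -16.4 kcal/mol; the 4-acetylphenyl member's reaction energy is the lower of the two, by 2.0 kcal/mol.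

The difference, the phenoxy member's reaction energy less the 4-acetylphenyl member's, is what a formal exchange would cost or give: the phenoxy member's reaction forwards together with the 4-acetylphenyl member's backwards.

The shifts from the gas phase to the conductor-like model of acetonitrile are +0.4 kcal/mol (the 4-acetylphenyl member) and +0.6 kcal/mol (the phenoxy member): the difference goes from +1.8 kcal/mol to +2.0 kcal/mol, a change of 0.2 kcal/mol.

Within the class (146 counted pairs from 97 reactions), the median shift of a reaction energy is 0.4 kcal/mol in size, the median change of a difference 0.2 kcal/mol; eight in ten differences change by 0.6 kcal/mol or less; ranking is possible in the gas phase for 101 pairs: in the conductor-like model of acetonitrile the ranking comes out the same in 92, opposite in none, too close to call in 9; this pair was itself counted for the class.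

For a pair of the class that was not counted, the difference in the gas phase is kept as the estimate in the conductor-like model of acetonitrile, with 0.6 kcal/mol either way covering eight cases out of ten; of the 101 ranked pairs the ranking survives in 92; a difference changes by 0.2 kcal/mol in the median, a reaction energy on its own shifts by 0.4 kcal/mol: at least twice as much; the accuracy of the continuum model is not what these counts test.

This pair: a change of 0.2 kcal/mol in the difference, within the 0.6 kcal/mol that covers eight pairs in ten; and the 4-acetylphenyl member keeps the lower reaction energy from the gas phase to the conductor-like model of acetonitrile.

How often such an estimate holds was counted on some computed cases of the class; for further cases it may hold less often.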